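The isopropyl member is `CC(C)[C:6]([O:4][CH2:7][CH:5]=[CH2:3])=[S:2]>>CC(C)[C:6](=[O:4])[S:2][CH2:3][CH:5]=[CH2:7]`, and the cyano member is `N#C[C:6]([O:4][CH2:7][CH:5]=[CH2:3])=[S:2]>>N#C[C:6](=[O:4])[S:2][CH2:3][CH:5]=[CH2:7]`. One class holds both reactions shown: taken from left to right as drawn, either one is a [3,3] rearrangement of an O-allylic thiono compound to the S-allylic thiolo compound, drawn as one step.

The single change between the two structures is the group on C6: an isopropyl group in the isopropyl member, a cyano group in the cyano member. On the left-hand side of each reaction, O4 links C6 to the three-carbon chain through C7, and S2 is a terminal atom on C6. On the right-hand side, S2 links C6 to that chain through C3, and O4 is the terminal atom on C6. The right-hand side has the new bond S2-C3, and O4-C7 is lost. C6-O4 rises to a double bond, and S2-C6 drops to a single bond. C7-C5 rises to a double bond, and C5-C3 drops to a single bond. On each side, the changed group is bonded directly to C6, an atom whose bonds change, and it is one atom removed from S2 and O4.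

Which member has the lower, that is the more negative, reaction energy is said only for differences above 1.0 kcal/mol; the four numbers rest on the structures optimised in the gas phase; both reaction energies are defined alike: the difference between the reactant and the product, each at its lowest located minimum, with the left-hand side subtracted; the level B3LYP-D3(BJ)/def2-SVP and electronic energy are common to the four reaction energies. In the gas phase the isopropyl member shows a reaction energy of -12.3 kcal/mol, the cyano member one of -9.8 kcal/mol, so that the isopropyl member lies 2.5 kcal/mol lower. Taken in a conductor-like polarizable continuum model of acetonitrile, the reaction energy is -12.7 kcal/mol in the isopropyl member's case and -9.9 kcal/mol in the cyano member's; the two differ by 2.8 kcal/mol, with the isopropyl member the lower. The cyano member's reaction energy less the isopropyl member's equals the energy of an exchange on paper, in which the cyano member's reaction runs forwards and the isopropyl member's backwards. From the gas phase to the conductor-like model of acetonitrile, -0.4 kcal/mol is the shift of the isopropyl member's reaction energy and -0.1 kcal/mol that of the cyano member's; that takes the difference from +2.5 kcal/mol to +2.8 kcal/mol: a change of 0.3 kcal/mol. For this class the count runs over 143 pairs, which draw on 121 reactions: this change of medium shifts a reaction energy by 0.4 kcal/mol and the difference within a pair by 0.3 kcal/mol, median sizes; in eight pairs out of ten the difference changes by at most 0.6 kcal/mol; ranking is possible in the gas phase for 64 pairs: in the conductor-like model of acetonitrile the ranking comes out the same in 52, opposite in none, too close to call in 12; this pair was itself counted. If the pair is a new one of this class, the difference in the gas phase serves as the estimate in the conductor-like model of acetonitrile, to within 0.6 kcal/mol eight times out of ten; the lower member stays the lower in 52 of 64 pairs that can be ranked; one reaction energy alone shifts by 0.4 kcal/mol in the median, more than the 0.3 kcal/mol of a difference but short of double; the counts compare one setting with the other and give no verdict on the continuum model. In this pair the difference changes by 0.3 kcal/mol, within the rule's 0.6 kcal/mol; in the gas phase as in the conductor-like model of acetonitrile, the lower reaction energy belongs to the isopropyl member.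

How often such an estimate holds was counted on some computed cases of the class; for further cases it may hold less often.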